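The forecaster could see the drawn structures, the list of bonds that change and the setting of the calculation. It could see no energy, no length and no bond order. The reactant is `N[C:7](=O)[O:6][C:1](=O)[O:8]O`. The two products are `O=[C:1]=[O:6]` and `N[C:7](=O)[O:8]O`.

What must change can be read off these drawings. In the reactant O6 bridges C7 and C1, and C1 also carries O8, the inner oxygen of the hydroperoxy group. In the products C1 and O6 belong to carbon dioxide, and O8 sits on C7. So C7-O8 forms, while C7-O6 breaks and C1-O8 breaks. The four reacting atoms C7, O6, C1 and O8 make a ring of four atoms at the transition state.

How high did the forecaster think the barrier would be? The forecaster reasoned that a four-membered arrangement would force O8 to approach C7 at a poor angle, which should cost energy. It reasoned that the amino group on C7 would make that carbon a weaker electrophile and should push the barrier upward. The forecaster thought that the same amino group could support acylium-like character at C7 as its bond to O6 stretches, and that this would offset part of the cost. O8 was expected to be a weak nucleophile, helped slightly by its oxygen neighbour.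

What geometry did it picture? The forecaster expected C1-O8 to be considerably stretched beyond a normal single bond, as the departing unit should open toward linearity. The new C7-O8 contact was expected to be still long, since the forecaster pictured C7 handed from one oxygen to the other in an acylium-like manner.

Where would the transition state lie between the two sides? The forecaster judged that breaking and forming bonds alike would be about equally advanced, and that the energy released would be moderate. It concluded that the transition state should be central.

The saddle point and the energies are the RGD1 data set's: electronic energies at B3LYP-D3/TZVP in the gas phase, each side as the set optimised it, each molecule on its own. The set assigned the saddle point to this reaction with a trained classifier and reports no path followed from it at a DFT level. Bond orders (Wiberg, IAO basis) and IAO charges are ours, at B3LYP-D3(BJ)/def2-SVP on the set's geometries.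

What does the forming bond look like? The optimised saddle point has a C7-O8 distance of 1.98 Å at the transition state. On this contact: the forecast of 1.95 Å for C7-O8 is 0.03 Å shorter than the calculated value and counts as a hit.

And the bond between O8 and the departing carbon? The same structure shows a C1-O8 distance of 1.53 Å. The forecast of 1.85 Å for C1-O8 is 0.32 Å longer than the calculated value.

What of the third bond? The geometry settles its length against the others: C7-O6 at the transition state, 2.09 Å, is longer than C1-O8, 1.53 Å. The bond orders speak to the same pair: the bond order of C1-O8 at the transition state, 0.70, is larger than that of C7-O6, 0.22. Inside the nascent carbon dioxide the analysis finds C1-O6 with a bond order of 1.44 at the transition state.

How far has each bond come? For the two bonds at C7: C7-O8 has made 27% of its change in bond order, and C7-O6 has made 74% of its change in bond order. For the remaining one, C1-O8 has made 31% of its change in bond order. The bonds are thus less evenly advanced than the forecaster expected, with C7-O6 well ahead of the other two. On average the three forming and breaking bonds stand at 44% of their change in bond order. As to the place of the saddle point between the two sides, the blind forecast that the transition state would be central holds: the saddle point is central.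

What do the energies say? The step comes with a reaction energy that comes to -17.4 kcal/mol. The way back faces a 52.4 kcal/mol reverse barrier above the separate products. In the forward direction the calculation gives a barrier of 35.0 kcal/mol above the reactant. Set against this number, the blind forecast of 38.0 kcal/mol for the barrier lies 3.0 kcal/mol over the calculated value.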